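What could the forecaster see, and what could it not? It saw the structures and the bonds that change. It saw no number of the calculation. Begin where it began, with the step as drawn: `ClC(Cl)(Cl)[C:1]([O:4][C@H:3](Cc1ccccc1)[CH:7]=[CH2:9])=[NH:6]>>ClC(Cl)(Cl)[C:1](=[O:4])[NH:6][CH2:9]/[CH:7]=[CH:3]\Cc1ccccc1`. The step drawn here, read from left to right, is a [3,3]-sigmatropic rearrangement of an allylic imidate to an amide (the Overman type).

Read the left side atom by atom. C1 carries the trichloromethyl group, a double bond to N6 and a single bond to O4. O4 leads on to C3, which bears the benzyl group. C3 is joined to C7, and C7 holds the terminal double bond to C9. On the right side, N6-C9 is a new bond and O4-C3 is lost. C1-O4 rises to a double bond and N6-C1 drops to a single bond. C3-C7 rises to a double bond and C7-C9 drops to a single bond. The new alkene is drawn cis. O4, C1, N6, C9, C7 and C3 are the six atoms of the ring at the transition state.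

What can a reader do with only this drawing? The forecaster reasoned that the trichloromethyl group on C1 would pull electron density and let O4 leave readily. The forecaster reasoned that the cis alkene would place the benzyl group pseudoaxial in a chair, and that this would raise the barrier. It guessed a figure for that barrier. It guessed a distance for the breaking O4-C3 at the transition state and another for the forming N6-C9. The forecaster expected a central transition state.

What has to be known to test all this? Three things: the lengths of the two bonds at the saddle point, the position of that point along the path, and the height of the barrier.

Take the breaking bond. The reactant holds O4-C3 at 1.44 Å at the reactant end of the path. The optimised saddle point has O4-C3 at 2.00 Å at the transition state. The forecast of 2.10 Å for O4-C3 was 0.10 Å too long, which counts as a hit.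

The forming bond needs the same two readings. The product end supplies N6-C9 at 1.45 Å at the product end of the path, and the saddle point supplies N6-C9 at 2.25 Å at the transition state. The forecast of 2.30 Å for N6-C9 was 0.05 Å too long, which counts as a hit.

Where does that place the saddle point on the path? A second measure is needed here, and the bond orders are of Wiberg's kind, in the IAO basis and the charges are IAO charges, at B3LYP-D3(BJ)/def2-SVP. The calculation assigns an O4-C3 bond order of 0.35 at the transition state and an N6-C9 bond order of 0.27. The ring holds other bonds to ask about. Around C1 the same structure has a C1-O4 bond order of 1.40 and an N6-C1 bond order of 1.57. Along the carbon chain it has a C3-C7 bond order of 1.35 and a C7-C9 bond order of 1.56.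

How far has each of the two main bonds travelled on its own scale? O4-C3 stands at 61% of its change in bond order, and N6-C9 stands at 27% of its change in bond order. The two forming and breaking bonds have made 44% of their change in bond order on average, with a synchronicity of 0.62 at the transition state. The blind forecast that the transition state would be central holds: this is a central transition state.

Is the path one event or several, and in what sequence do the bonds move? Along the path the bonds change in one stage, and along the path N6-C9 lags behind O4-C3.

That leaves the energies, and a convention has to come with them: energies are given in electronic energy at ωB97M-V/def2-TZVP//B3LYP-D3(BJ)/def2-SVP in the gas phase, unless something else is named, and a barrier is counted from the reactant at its lowest located minimum. The transition state computed for this step is a chair. What separates the two ends of the step? The calculation gives a -17.1 kcal/mol reaction energy in electronic energy between the separate, relaxed molecules of the two sides at ωB97M-V/def2-TZVP//B3LYP-D3(BJ)/def2-SVP in the gas phase.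

Then the height itself, with two checks on it. How much can the surrounding medium move the barrier? Going from the gas phase to the SMD (solvation model based on density) continuum model of toluene at B3LYP-D3(BJ)/def2-SVP, in electronic energy, lowers the barrier, counted from the reactant at its lowest located minimum, by 1.5 kcal/mol. Going from the gas phase to the SMD (solvation model based on density) continuum model of acetonitrile at B3LYP-D3(BJ)/def2-SVP, in electronic energy, lowers the barrier, counted from the reactant at its lowest located minimum, by 2.5 kcal/mol.

How much does the height depend on the method? With the saddle point and the minima on both sides kept as optimised at B3LYP-D3(BJ)/def2-SVP, the barrier in electronic energy above the reactant at its lowest located minimum in the gas phase comes to 31.5 kcal/mol at B3LYP-D3(BJ)/def2-SVP, 32.0 kcal/mol at B3LYP/6-31G(d), 38.4 kcal/mol at M06-2X/6-31G(d), 38.3 kcal/mol at ωB97X-D/def2-SVP and 37.9 kcal/mol at ωB97M-V/def2-TZVP. The blind forecast of 29.0 kcal/mol for the barrier in electronic energy above the reactant at its lowest located minimum at ωB97M-V/def2-TZVP//B3LYP-D3(BJ)/def2-SVP in the gas phase was 8.9 kcal/mol too low.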